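In `FC(F)(F)c1cccc([C:3](=[CH2:8])/[CH:5]=[CH:11]\[CH:10]=[CH:1]/[CH3:9])c1>>FC(F)(F)c1cccc(/[C:3]([CH3:8])=[CH:5]/[CH:11]=[CH:10]\[CH:1]=[CH2:9])c1` the bond to be made is H9-C8 and the bond to be broken is H9-C9. As drawn, from left to right, this step is a [1,7]-sigmatropic hydrogen shift. The reactant is a conjugated triene built on an open chain of seven carbon atoms, which runs C8, C3, C5, C11, C10, C1, C9. Its three double bonds lie between C8 and C3, between C5 and C11, and between C10 and C1; the last two are drawn cis. C8 is a methylene end with two hydrogens. Its neighbour C3 bears no hydrogen and carries a benzene ring, and that ring holds a trifluoromethyl group meta to the chain. C5, C11, C10 and C1 bear one hydrogen each. C9, at the far end of the chain, is a methyl group, and H9 is one of its three hydrogens. The two carbon atoms that exchange H9 are therefore the two ends of the chain. No labelled atom lies in the benzene ring or in the trifluoromethyl group. All six carbon-carbon bonds of the chain change their order. C3-C8 drops to a single bond, C11-C5 drops to a single bond, and C1-C10 drops to a single bond. C9-C1 rises to a double bond, C10-C11 rises to a double bond, and C5-C3 rises to a double bond. In the product, C8 is a methyl group on C3 that holds the former H9, and C9 is a methylene end on C1. The new double bond at C3 carries the benzene ring and that methyl group, and the new double bond between C10 and C11 is drawn cis. On geometries from B3LYP-D3(BJ)/def2-SVP throughout: electronic energies in the gas phase, with barriers from the reactant at its lowest located minimum. Between M06-2X/def2-TZVP and ωB97M-V/def2-TZVP this step's barrier moves by +2.1 kcal/mol: from 24.4 kcal/mol to 26.5 kcal/mol. That move has a median of +1.4 kcal/mol in its class (151 steps computed alike) and runs from +1.0 kcal/mol to +1.9 kcal/mol in eight of ten: this step lies over the upper end of that span. In eight of ten or more of these steps the class's median, added to the barrier at M06-2X/def2-TZVP, gave the barrier at ωB97M-V/def2-TZVP to within 0.5 kcal/mol: on a next step of the class computed alike allow for that much. For this step the sum did not come within the allowance: 25.8 kcal/mol, 0.7 kcal/mol from its barrier at ωB97M-V/def2-TZVP.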